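Note to self: read the ring before the arrows. In `CC1(C)N=C[O:1][CH2:9]1` the reacting carbon C9 is a ring methylene: it carries H9a and H9b, and its two ring neighbours are O1 and a quaternary carbon bearing two methyl groups. That quaternary carbon carries no hydrogen of its own. O1 is the ring oxygen, and its other neighbour is a ring carbon with one hydrogen, double-bonded to the ring nitrogen. The nitrogen in turn is bonded to the quaternary carbon. The whole molecule is an oxazoline: a five-membered ring of three carbons, one nitrogen and one oxygen.

The reaction as drawn: `CC1(C)N=C[O:1][CH2:9]1>>CC1(C)N=C[O+:1]=[C-:9]1.[H][H]`.

A class means here the same pattern of bonds that form, break or change their order, between the same elements; its members are steps of two public data sets, computed anew.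

Four named atoms take part: O1, C9, H9a and H9b. Both hydrogens come from one carbon. C9-H9a and C9-H9b break and H9a-H9b forms in the same step, which gives the second product, the dihydrogen molecule `[H][H]`. C9-O1 rises to a double bond. What is new in `CC1(C)N=C[O+:1]=[C-:9]1` is that double bond, with a formal positive charge on O1 and a formal negative charge on C9, which now bears neither hydrogen and keeps its ring bond to the quaternary carbon. The two formal charges stand on adjacent atoms and the product is neutral overall. The ring stays closed, and the two methyl groups, the carbon-nitrogen double bond and the hydrogen on the carbon between oxygen and nitrogen are drawn as in the reactant. At the saddle point three of the four named atoms, C9, H9a and H9b, form a ring, and C9-O1 lies outside it.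

Electronic energies in the gas phase, barriers from the minimum at the reactant end of the path; both levels on geometries from B3LYP-D3(BJ)/def2-SVP.

-2.1 kcal/mol: by so much this step's barrier moves from M06-2X/def2-TZVP, 95.5 kcal/mol, to ωB97M-V/def2-TZVP, 93.4 kcal/mol.

Over 75 steps of the class, computed alike, that change has a median of -2.8 kcal/mol; its middle eight tenths run from -3.0 kcal/mol to -2.5 kcal/mol: this step lies over the upper end of that span.

The barrier at M06-2X/def2-TZVP with the class's median added came within 0.3 kcal/mol of the barrier at ωB97M-V/def2-TZVP in eight of ten or more of these steps: allow for as much on a next step of the class.

This step's own sum, 92.7 kcal/mol, misses its barrier at ωB97M-V/def2-TZVP by 0.7 kcal/mol: more than the allowance; taken as it is, the barrier at M06-2X/def2-TZVP misses that at ωB97M-V/def2-TZVP by 2.1 kcal/mol; this step is itself among the 75 steps counted.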